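What sits on the reacting atoms? The reaction as drawn is `C/[C:9](CC#N)=[S+:8]\[O-:4].C[C:5]#[C:3]Br>>C[C@@:9]1(CC#N)[S:8][O:4][C:3](Br)=[C:5]1C`. C9 carries a methyl group and a cyanomethyl group and is doubly bonded to S8, which bears O4 with its negative charge. On the other partner, C3 carries the bromine and C5 the methyl group. As drawn, from left to right, this step is a 1,3-dipolar cycloaddition of a sulfine (a thiocarbonyl oxide) to an alkyne.

What must change? C9-C5 and O4-C3 form, which closes a ring of five atoms in the product: C9, S8, O4, C3 and C5. C9-S8 drops to a single bond, and C5-C3 drops to a double bond. C9 ends up as a quaternary carbon.

How hard should that be, judged from the structures alone? The forecaster judged neither partner to be strongly activated. It reasoned that the cyano group one carbon away from C9 would withdraw only weakly. The high reactivity of the sulfine should lower the barrier somewhat, and the quaternary carbon should raise it a little. And how much energy should the step release? The forecaster reasoned that two strong sigma bonds would replace one weak alkyne pi bond and the weak pi system of the sulfine. It thought the sulfur-oxygen bond in the product would stay weak, and it concluded that this would limit the energy released.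

A sceptic wants the convention settled before any number. Barriers are counted from the separated molecules; unless something else is named they are given in electronic energy, in the gas phase, at ωB97M-V/def2-TZVP//B3LYP-D3(BJ)/def2-SVP. For this saddle point the calculation finds a barrier in electronic energy above the separated molecules at ωB97M-V/def2-TZVP//B3LYP-D3(BJ)/def2-SVP in the gas phase that comes to 26.9 kcal/mol. The blind forecast of 20.0 kcal/mol for the barrier in electronic energy above the separated molecules at ωB97M-V/def2-TZVP//B3LYP-D3(BJ)/def2-SVP in the gas phase was 6.9 kcal/mol too low.

Does that number depend on the method applied to fixed structures? Keeping the structures of the saddle point and of the minima on both sides as B3LYP-D3(BJ)/def2-SVP gave them, the barrier in electronic energy above the separated molecules in the gas phase is 17.5 kcal/mol at B3LYP-D3(BJ)/def2-SVP, 16.7 kcal/mol at B3LYP-D3(BJ)/6-31G(d), 20.8 kcal/mol at M06-2X/6-31G(d) and 26.9 kcal/mol at ωB97M-V/def2-TZVP. Each shift needs a reference, and the obvious one is the level that supplied the geometries. Set against B3LYP-D3(BJ)/def2-SVP, B3LYP-D3(BJ)/6-31G(d)//B3LYP-D3(BJ)/def2-SVP moves the barrier, counted from the separated molecules, by 0.8 kcal/mol, which counts as about the same, both in electronic energy in the gas phase. Set against B3LYP-D3(BJ)/def2-SVP, M06-2X/6-31G(d)//B3LYP-D3(BJ)/def2-SVP raises the barrier, counted from the separated molecules, by 3.3 kcal/mol, both in electronic energy in the gas phase.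

Does the surrounding medium matter? Two continuum models answer for the first medium. Going from the gas phase to a conductor-like polarizable continuum model of acetonitrile at B3LYP-D3(BJ)/def2-SVP, in electronic energy, raises the barrier, counted from the separated molecules, by 1.5 kcal/mol, and going from the gas phase to the SMD (solvation model based on density) continuum model of acetonitrile at B3LYP-D3(BJ)/def2-SVP, in electronic energy, raises the barrier, counted from the separated molecules, by 1.3 kcal/mol. The second medium was treated with both models as well. Going from the gas phase to a conductor-like polarizable continuum model of toluene at B3LYP-D3(BJ)/def2-SVP, in electronic energy, moves the barrier, counted from the separated molecules, by 1.0 kcal/mol, which counts as about the same, and going from the gas phase to the SMD (solvation model based on density) continuum model of toluene at B3LYP-D3(BJ)/def2-SVP, in electronic energy, raises the barrier, counted from the separated molecules, by 1.5 kcal/mol.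

The remaining question is where the step leads. The step carries a reaction energy in electronic energy between the separate, relaxed molecules of the two sides at ωB97M-V/def2-TZVP//B3LYP-D3(BJ)/def2-SVP in the gas phase that comes to -52.8 kcal/mol. The blind forecast of -42.0 kcal/mol for the reaction energy in electronic energy between the separate, relaxed molecules of the two sides at ωB97M-V/def2-TZVP//B3LYP-D3(BJ)/def2-SVP in the gas phase was 10.8 kcal/mol too high. The path ends with a reaction energy in electronic energy between the minima at the two ends of the path at ωB97M-V/def2-TZVP//B3LYP-D3(BJ)/def2-SVP in the gas phase that comes to -49.8 kcal/mol. Another level brings a reaction energy in electronic energy between the minima at the two ends of the path at B3LYP-D3(BJ)/def2-SVP in the gas phase that comes to -57.7 kcal/mol.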